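The groups next to the metal come first, and we put the whole step on the board: `[Pd+:3](<-[P:1](C1CCCCC1)(C1CCCCC1)C1CCCCC1)(<-[OH:4][B-:2]1([c:5]2ccc(F)cc2)OCCO1)[c:6]1ncoc1-c1cn(c2ccccc21)CC=C>>[Pd:3]([c:6]1c(ocn1)-c1c2ccccc2n(CC=C)c1)([c:5]1ccc(F)cc1)(<-[P:1](C1CCCCC1)(C1CCCCC1)C1CCCCC1)<-[OH:4][B:2]1OCCO1`. Pd3 carries tricyclohexylphosphine through P1. Beside the phosphine we find the carbon C6 of an oxazole ring and the hydroxyl oxygen O4, and that oxygen leads on to B2. The oxazole carries an indole at the carbon next to C6, and the indole ring nitrogen holds an allyl group. Around B2 we count O4, the fluorophenyl ring through C5 and the two oxygens of a five-membered glycol ring, and the drawing puts a positive charge on Pd3 and a negative one on B2. What happens here is a transmetalation from boron to palladium. At the start C5 is bound to B2 and already reaches the fourth site on Pd3. The source of both geometries and energies is a neural network potential, OrbMol v2.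

The forecaster, who saw only the drawing, took the metal for a cationic, three-coordinate centre with an extra contact, and the ring of Pd3, O4, B2 and C5 for preorganised, which suggested a modest barrier. The aryl was pictured sliding from B2 to Pd3 while B2 flattened to trigonal, with its glycol oxygens donating into the emptying orbital and O4 weakening into a neutral hydroxyborane donor. The forecaster judged that the collapse of the charge separation would pay strongly in the gas phase, and that the strong bond from palladium to aryl and the relaxed boron would outweigh the lost bond from boron to carbon. The price, in that view, was the aryl placed opposite the strongly influencing phosphine, with two carbons side by side on the metal and crowding from the cyclohexyl groups and the indolyl group. The pi contact already present at the start was thought to lower the reference energy, which argued for a barrier of moderate height. The saddle point was placed roughly central and slightly early, with the forming bond well advanced and the breaking bond only moderately stretched.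

We now walk the path point by point, keeping our eyes on the atoms at the metal. At the saddle point C5 stands opposite P1, and O4 opposite C6. The bond Pd3-C5 is completed, and C5-B2 is lost. What does the forming bond do along the path? Pd3-C5 runs from 2.33 Å through 2.14 Å at the transition state to 2.04 Å. The guess of 2.20 Å for the forming bond at the saddle point lay 0.06 Å too long. And the bond to boron? C5-B2 runs from 1.64 Å before the step to 2.02 Å at the saddle. The guess for the breaking bond at the transition state, 1.85 Å, lay 0.17 Å too short. Before the step the angle Pd3-C5-B2 is 84°, at the transition state 75°. The sum of the three oxygen-boron-oxygen angles at B2 goes from 324° before the step to 342° at the saddle and to 360° after the step. The potential imitates ωB97M-V/def2-TZVPD. Pd3-O4 passes from 2.13 Å before the step to 2.17 Å at the transition state. The angle P1-Pd3-C5 runs from 179° at the saddle point to 177° after the step.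

How much energy does all this cost us? Barriers count from the starting minimum, in gas-phase electronic energy, unless said otherwise. We find an 11.6 kcal/mol barrier in electronic energy. The path began from one initial conformer. The same saddle point carries a barrier of 10.7 kcal/mol in free energy at 298 K, low modes treated after Grimme. For the barrier in electronic energy the guess stood at 9.5 kcal/mol, 2.1 kcal/mol too low. What does the final form cost us? Counted from the start, the final form is 1.5 kcal/mol higher in electronic energy, and in free energy at 298 K, the end minus the start is 0.8 kcal/mol. The guess of -12.0 kcal/mol for end minus start in electronic energy lay 13.5 kcal/mol too low. The final form faces a barrier of 10.1 kcal/mol in electronic energy for the way back. No further arrangement of the groups round palladium was computed.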